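How high is the barrier in this step? That is your question, and we will get there, but let us read the drawing before we touch the energies.

`[Rh+2:2]<-1<-2<-3<-4([O:6]C(C(C)(C)C)=[O:7])(<-[cH]5[cH]1[cH-]4[cH]3[cH]25)<-[n:5]1c(nc2ncccc2c1[NH:3]c1cc(ccc1)OC)-c1cccc[cH:1]1>>[Rh+2:2]<-1<-2<-3<-45(<-[O:6]=C([OH:7])C(C)(C)C)(<-[cH]6[cH-]1[cH]4[cH]3[cH]26)<-[n:5]1c(c2cccnc2nc1-c1[c:1]5cccc1)[NH:3]c1cccc(c1)OC`

OrbMol v2 (a neural network potential) provided both energies and geometries. Now read the left side of the step atom by atom. At the start Rh2 holds cyclopentadienyl and pivalate. The pivalate sits on the metal through O6, while O7 stays on the carboxylate carbon, next to the tert-butyl group. Also on the metal sits N5, a nitrogen of a pyrimidine ring fused to a pyridine ring. The carbon on one side of N5 holds a phenyl ring, and C1 is an ortho carbon of that ring, with H1 on it. The carbon on the other side of N5 holds an amine nitrogen, which carries H3 and a methoxyphenyl group.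

Which atoms change partners? As drawn, Rh2-C1 and H1-O7 form, and C1-H1 breaks. What happens here is a carbon-hydrogen cleavage at rhodium in which a bound carboxylate takes the hydrogen. On the right side, a new ring runs through Rh2, N5 and C1, and the acid, with the former H1 now on O7, stays on the metal through O6.

Where is C1 before the step begins? It is not drawn, but at the start C1 is in contact with Rh2. What charge does the whole assembly carry? The whole bears a single positive charge in all, with no counterion. And which form of the carboxylate serves as the start? The start is the form with one arm of the carboxylate free, and the cost of reaching it from the chelate is left out.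

Now follow the atoms through the step. At the transition state Rh2-C1 reads 2.18 Å; it is 2.44 Å in the first minimum and 2.02 Å in the second minimum. C1-H1 goes from 1.09 Å in the first minimum to 1.29 Å at the saddle, and H1-O7 is 1.37 Å at the transition state and 0.98 Å in the second minimum. The angle C1-H1-O7 measures 168° at the transition state. Rh2-O6 runs from 2.03 Å through 2.07 Å at the saddle point to 2.14 Å, while Rh2-N5 is 2.09 Å at all three points. The angle O6-Rh2-C1 is 102° at the transition state, and the angle N5-Rh2-C1 runs from 78° in the transition state to 79° in the second minimum. Watch the amine hydrogen as well. H3···O6 reads 2.0 Å at the transition state, against 2.2 Å in the first minimum and 2.6 Å in the second minimum.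

That brings us to the energies you asked about. OrbMol v2 aims to copy ωB97M-V/def2-TZVPD, and a small network taught at that level on like steps corrected the electronic energies. Zero-point energy is missing from the electronic energies, while a hydrogen moves in this step. The zero is the first minimum, in gas-phase electronic energy. Your answer is that the step faces a 6.4 kcal/mol barrier. The barrier is that of one initial conformer. The end lies 12.5 kcal/mol below the start, which leaves 18.9 kcal/mol for the reverse step.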